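The propyl member: `c1ccc([C:8]#[N+:5][S-:4])cc1.CCCC[C:2]#[CH:1]>>CCCC[c:2]1[c:8](-c2ccccc2)[n:5][s:4][cH:1]1`. The trifluoromethyl member: `c1ccc([C:8]#[N+:5][S-:4])cc1.FC(F)(F)C[C:2]#[CH:1]>>FC(F)(F)C[c:2]1[c:8](-c2ccccc2)[n:5][s:4][cH:1]1`. Read from left to right, both reactions drawn here are of one class: each is a 1,3-dipolar cycloaddition of a nitrile sulfide to an alkyne.

The two structures differ at one position: the propyl member carries a propyl group where the trifluoromethyl member carries a trifluoromethyl group. In both members that group is bonded to a methylene carbon, and the methylene carbon is bonded to C2 of the alkyne. The changed group therefore stands one carbon away from C2, an atom that gains a bond, and it is itself no part of the reacting atoms. The dipole is the same in both members: a nitrile sulfide in which a phenyl ring is bonded to C8, C8 is triple-bonded to N5, and N5 is bonded to S4, with the formal positive charge on N5 and the formal negative charge on S4. Each alkyne is terminal: C1 bears a hydrogen, C2 bears the methylene carbon, and a triple bond joins C1 and C2. Two bonds form in both members, C8-C2 and S4-C1, and no bond breaks as drawn. C8-N5 and C2-C1, triple bonds in the reactants, end up as ring bonds of the product. Each product is an isothiazole, a five-membered ring of three carbons, one nitrogen and one sulfur. Its ring runs S4, C1, C2, C8, N5 and back to S4, with the phenyl ring on C8, hydrogen on C1, and the methylene carbon with its propyl or trifluoromethyl group on C2.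

Electronic energy and the gas phase apply to every barrier here; two barriers that lie 1.0 kcal/mol or less apart count as too close to call; the geometries come from B3LYP-D3(BJ)/def2-SVP for both levels; the zero of both barriers is the separated molecules. The barriers at B3LYP-D3(BJ)/def2-SVP are 8.4 kcal/mol for the propyl member and 7.5 kcal/mol for the trifluoromethyl member: 0.9 kcal/mol apart, and so too close to call. For the propyl member the barrier at B3LYP-D3(BJ)/def2-TZVP is 11.0 kcal/mol, for the trifluoromethyl member it is 9.9 kcal/mol; between the two lies a gap of 1.1 kcal/mol, the trifluoromethyl member being the lower. From B3LYP-D3(BJ)/def2-SVP to B3LYP-D3(BJ)/def2-TZVP the propyl member's barrier moves by +2.6 kcal/mol and the trifluoromethyl member's by +2.4 kcal/mol; with its sign, as the trifluoromethyl member's barrier less the propyl member's, the gap reads -0.9 kcal/mol and then -1.1 kcal/mol: a move of 0.2 kcal/mol. For the 383 pairs counted in this class, which 291 reactions make up, the median size of a barrier's move is 2.2 kcal/mol, that of a gap's move 0.2 kcal/mol; 0.6 kcal/mol or less is the move of eight gaps in ten; of the 134 pairs whose gap is called at B3LYP-D3(BJ)/def2-SVP, the order at B3LYP-D3(BJ)/def2-TZVP is the same in 106, the reverse in 1 and too close to call in 27; this pair is among those counted. If a further pair of this class is in question, take the gap at B3LYP-D3(BJ)/def2-SVP as the estimate of the gap at B3LYP-D3(BJ)/def2-TZVP, usually to within 0.6 kcal/mol; the barriers themselves move at least twice as far: 2.2 kcal/mol in the median against 0.2 kcal/mol; these numbers are on the change of level alone, not on how true either level is. Here the gap moves by 0.2 kcal/mol, which is within the allowance of 0.6 kcal/mol; at B3LYP-D3(BJ)/def2-SVP the two are too close to call; at B3LYP-D3(BJ)/def2-TZVP the trifluoromethyl member has the lower barrier.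

How often such an estimate holds was counted on some computed cases of the class; for further cases it may hold less often.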